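Notes to self on the cycloaddition of `Br[C:4]([CH:5]=[CH2:7])=[CH2:8]` with `C[N:2]=[O:6]`, starting from what the drawings show. The diene carries a bromine on C4, an inner carbon; C5 next to it carries only hydrogen. Its two ends, C7 and C8, are both plain methylene groups. C8 is attached to the brominated C4, and C7 is attached to C5. The other molecule is a nitroso compound with a methyl group on N2 and nothing but N2 on O6.

The product is `C[N:2]1[CH2:7][CH:5]=[C:4](Br)[CH2:8][O:6]1`, a six-membered ring as drawn. Reading the labels across: C7-N2 forms and C8-O6 forms, two new bonds. C7-C5 drops to a single bond, C4-C8 drops to a single bond, and N2-O6 drops to a single bond. C5-C4 rises to a double bond, so the bromine ends up on the ring alkene. The nitrogen goes to the end away from bromine, the oxygen to the end beside it.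

At the saddle point the reacting atoms form a ring of six atoms, and the approach is endo.

One thing to remember about the bookkeeping: the saddle point and the minima on both sides were optimised once, and every other level is a single point on those structures. How high is the barrier at the level of the geometries? What does each other level make of it? How far does each one stand from the starting level?

Convention for everything below: the level is B3LYP-D3(BJ)/def2-SVP in the gas phase and the energies are given in electronic energy, unless something else is named; a barrier is counted from the separated molecules.

For the climb to the saddle point, keeping the structures of the saddle point and of the minima on both sides as B3LYP-D3(BJ)/def2-SVP gave them, the barrier in electronic energy above the separated molecules in the gas phase is 4.1 kcal/mol at B3LYP-D3(BJ)/def2-SVP, 12.1 kcal/mol at M06-2X/def2-TZVP, 3.4 kcal/mol at PBE0-D3(BJ)/def2-SVP and 6.7 kcal/mol at PBE0-D3(BJ)/def2-TZVP.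

The reaction energies get their own paragraph. The level of the geometries yields a reaction energy of -37.4 kcal/mol in electronic energy between the separate, relaxed molecules of the two sides at B3LYP-D3(BJ)/def2-SVP in the gas phase. Next in line is a reaction energy of -37.8 kcal/mol in electronic energy between the separate, relaxed molecules of the two sides at M06-2X/def2-TZVP//B3LYP-D3(BJ)/def2-SVP in the gas phase. Then comes a reaction energy of -45.1 kcal/mol in electronic energy between the separate, relaxed molecules of the two sides at PBE0-D3(BJ)/def2-SVP//B3LYP-D3(BJ)/def2-SVP in the gas phase. The remaining entry is a reaction energy of -39.4 kcal/mol in electronic energy between the separate, relaxed molecules of the two sides at PBE0-D3(BJ)/def2-TZVP//B3LYP-D3(BJ)/def2-SVP in the gas phase.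

Now the shifts of the barrier, same order of levels. Set against B3LYP-D3(BJ)/def2-SVP, M06-2X/def2-TZVP//B3LYP-D3(BJ)/def2-SVP raises the barrier, counted from the separated molecules, by 8.1 kcal/mol, both in electronic energy in the gas phase. Set against B3LYP-D3(BJ)/def2-SVP, PBE0-D3(BJ)/def2-SVP//B3LYP-D3(BJ)/def2-SVP moves the barrier, counted from the separated molecules, by 0.7 kcal/mol, which counts as about the same, both in electronic energy in the gas phase. Set against B3LYP-D3(BJ)/def2-SVP, PBE0-D3(BJ)/def2-TZVP//B3LYP-D3(BJ)/def2-SVP raises the barrier, counted from the separated molecules, by 2.6 kcal/mol, both in electronic energy in the gas phase.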